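`C[C:2]1(C)[CH:1]=[C:8](c2ccc(F)cc2)[CH:7]=[CH:6][S:9]1`

Which bonds change in the step drawn below, and how high is its barrier? Two methyl groups sit on C2, the ring carbon bonded to S9, and a para-fluorophenyl group sits on C8, two atoms along the ring from C2. The step as drawn is `C[C:2]1(C)[CH:1]=[C:8](c2ccc(F)cc2)[CH:7]=[CH:6][S:9]1>>C[C:2](C)=[CH:1]/[C:8](c1ccc(F)cc1)=[CH:7]\[CH:6]=[S:9]`. The step drawn here, read from left to right, is a six-electron ring opening of a 2H-thiopyran, in which the bond from sulfur to the saturated ring carbon breaks, to an open-chain thiocarbonyl compound with a cis middle double bond.

The reactant is a six-membered ring of five carbons and one sulfur. Read round the ring, the atoms run S9, C2, C1, C8, C7, C6 and back to S9. C2 is the one saturated ring atom and bears no hydrogen, while C1, C7 and C6 bear one hydrogen each. The ring holds two carbon-carbon double bonds, C1-C8 and C7-C6, joined through the single bond C8-C7. S9 is bonded to C6 and to C2 by single bonds and bears no substituent.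

S9-C2 breaks, and the ring opens. C2-C1 rises to a double bond, C8-C7 rises to a double bond and S9-C6 rises to a double bond, while C1-C8 drops to a single bond and C7-C6 drops to a single bond. The new open chain, `C[C:2](C)=[CH:1]/[C:8](=[CH:7]\[CH:6]=[S:9])c1ccc(F)cc1`, ends on one side in a thiocarbonyl group: S9 is terminal, bonded to C6 alone, and C6 bears one hydrogen. On the other side it ends in C2, now an alkene carbon that bears two methyl groups on its double bond to C1. C8 now bears the para-fluorophenyl group and the alkenyl arm through C1 on its double bond to C7.

Both barriers start from the reactant at its lowest located minimum; B3LYP-D3(BJ)/def2-SVP is the level of geometries, harmonic frequencies and energies alike; the gas is ideal, 1 atm, 298.15 K; in this class one molecule passes through the saddle point. A Gibbs free energy of activation adds to the electronic barrier the changes in zero-point energy, thermal enthalpy and, times minus the temperature, entropy. The correction of -1.4 kcal/mol carries this step's electronic barrier, 21.0 kcal/mol, to the barrier in free energy, 19.6 kcal/mol. By itself the entropy term is -0.2 kcal/mol: on one molecule's way to the saddle point, translation and nearly all rotation stay as they were. A median correction of -1.6 kcal/mol comes from 290 counted steps of the class; the range -2.0 kcal/mol to -1.2 kcal/mol covers four of five; the step told here lies inside that range. With 1.6 kcal/mol taken off, the electronic barrier met the barrier in free energy within 0.4 kcal/mol in at least four of five counted steps; the same serves for a further step of the class. Tried on this step: 21.0 kcal/mol with 1.6 kcal/mol taken off comes to 19.4 kcal/mol; the calculation gives 19.6 kcal/mol: 0.2 kcal/mol off, inside the margin.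

How often such an estimate holds was counted on some computed cases of the class; for further cases it may hold less often.

This step's electronic barrier is better taken from ωB97M-V/def2-TZVP, which on the same geometries gives 29.6 kcal/mol.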